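Notes to self on `C[N:4](N)[CH:7](O)[NH:9][CH3:3]>>[H]/[N:9]=[CH:7]/O.C[N:4](N)[CH3:3]`. Start with what sits where. C7 is the hub of the reactant `[CH3:3][NH:9][CH:7](O)[N:4](C)N`: it carries a hydroxyl group, one hydrogen, and two nitrogens, N9 and N4. N9 bears a hydrogen and the methyl carbon C3. N4 bears a methyl group of its own and an amino group. On the product side there are two fragments, `[H]/[N:9]=[CH:7]/O` and `C[N:4]([CH3:3])N`. The bookkeeping goes like this: C3-N4 forms, C3-N9 breaks, C7-N4 breaks, and C7-N9 rises to a double bond. The methyl group hops from one nitrogen to the other across C7, and the reacting atoms C3, N4, C7 and N9 make a ring of four atoms at the transition state.

What would one expect from the drawing alone? The forecaster reasoned that a saturated methyl carbon passed between two nitrogens should want the incoming nitrogen opposite the leaving one. It reasoned that a ring this small could not offer that arrangement cleanly, so the climb should be costly. The forecaster thought the lone pairs on N9 and on the hydroxyl oxygen would help C7 as N4 departs, and that the amino group would make N4 a keener nucleophile toward C3. On sequence, the forecaster expected C7-N4 to give way ahead of C3-N9, since those lone pairs could support a cation-like C7 while N4 waits near C3. The methyl shift would then come afterwards, so the forecaster expected a late transition state. It pictured a path in two stages: loosening of C7-N4, then the methyl transfer.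

Now the calculation, walked from the reactant end. Two conventions need writing down once. For energies, barriers are counted from the minimum at the reactant end of the path; unless something else is named they are given in electronic energy, in the gas phase, at B3LYP-D3(BJ)/def2-SVP. For bonding, the bond orders are of Wiberg's kind, in the IAO basis and the charges are IAO charges.

The opening point of the bond-changing stretch is where I check how the methyl carbon stands between its two nitrogens and whether C7 still grips N4: at 2% of the stretch of the path in which the bonds change the electronic energy at B3LYP-D3(BJ)/def2-SVP in the gas phase is 46.6 kcal/mol above the minimum at the reactant end of the path, with C3-N4 at 2.34 Å (bond order 0.05), C3-N9 at 1.80 Å (0.91), C7-N4 at 1.45 Å (0.95).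

Next question: where is the top, and what do the three bonds look like there? In the calculation the transition state comes at 27% of the stretch of the path in which the bonds change. The same three bonds at that spot: at 27% of the stretch of the path in which the bonds change the electronic energy at B3LYP-D3(BJ)/def2-SVP in the gas phase is 81.3 kcal/mol above the minimum at the reactant end of the path, with C3-N4 at 2.07 Å (bond order 0.43), C3-N9 at 2.23 Å (0.42), C7-N4 at 1.50 Å (0.86). Concerning the location of the saddle point, the blind forecast that the transition state would be late does not hold: judged by how far the bond changes have come, the transition state is early.

How high is it? The path's own top corresponds to a barrier of 81.3 kcal/mol in electronic energy above the minimum at the reactant end of the path at B3LYP-D3(BJ)/def2-SVP in the gas phase. A single-point check on the same geometries returns a barrier of 84.1 kcal/mol in electronic energy above the minimum at the reactant end of the path at ωB97M-V/def2-TZVP//B3LYP-D3(BJ)/def2-SVP in the gas phase. The blind forecast of 55.0 kcal/mol for the barrier in electronic energy above the minimum at the reactant end of the path at B3LYP-D3(BJ)/def2-SVP in the gas phase was 26.3 kcal/mol too low.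

Then the sequence, which is the thing I most want to remember. For the methyl departure, C3-N9 is half changed at 23% of the stretch of the path in which the bonds change. For the bond from C7 to the hydrazine nitrogen, C7-N4 is half changed at 75% of that stretch. As to which goes when: the blind forecast that C7-N4 would change before C3-N9 along the path does not hold: along the path C3-N9 changes before C7-N4. The new bond to the methyl carbon can be placed against the fragmentation too: along the path C3-N4 changes before C7-N4.

On the overall form of the path, the blind forecast that the path would run in two stages holds: the path runs in two stages through a single transition state, with no minimum between them.

Finally, look at the far end of the stretch, at the methyl carbon on its new nitrogen and at what remains between C7 and N4: at 100% of the stretch of the path in which the bonds change the electronic energy at B3LYP-D3(BJ)/def2-SVP in the gas phase is 17.0 kcal/mol above the minimum at the reactant end of the path, with C3-N4 at 1.44 Å (bond order 1.01), C3-N9 at 2.99 Å (0.00), C7-N4 at 2.21 Å (0.15).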